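`[CH:3]#[N+:8][S-:2].C[C:5]#[CH:7]>>C[c:5]1[s:2][n:8][cH:3][cH:7]1`

`[CH:3]#[N+:8][S-:2].CO[C:5]#[CH:7]>>CO[c:5]1[s:2][n:8][cH:3][cH:7]1`

The pair shown is made of two reactions of a single class: from left to right as drawn, a 1,3-dipolar cycloaddition of a nitrile sulfide to an alkyne each time.

The methyl member and the methoxy member share one partner on the left-hand side: the nitrile sulfide, an unbranched chain of C3, N8 and S2 with a triple bond C3-N8, a formal positive charge on N8 and a formal negative charge on S2. The other partner in each is an alkyne with the triple bond C7-C5, where C7 bears a hydrogen. The right-hand side is a single molecule, with a five-membered ring of S2, N8, C3, C7 and C5 and no formal charges. Two bonds form, the same in both members: C3-C7 and S2-C5. No bond breaks, but the right-hand side has no triple bond at C3-N8 or C7-C5, and each of these atom pairs stands linked in the ring. The one group changed is the methyl group of the methyl member, which is the methoxy group, attached through its oxygen, in the methoxy member. On both sides it sits directly on C5, an atom whose bonds change: an alkyne carbon on the left-hand side, the ring carbon bonded to S2 on the right-hand side.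

Either member's reaction energy is a difference between the separate, relaxed molecules of the two sides: right-hand side less left-hand side; the structures of reactants and products were optimised once, at B3LYP-D3(BJ)/def2-SVP, and their harmonic frequencies come from that level too; neither the level nor the medium changes: each number is a reaction energy at B3LYP-D3(BJ)/def2-SVP in the gas phase; reaction energies are ranked with their signs, the more negative being the lower, and not ranked at 1.0 kcal/mol or less apart; the conditions behind a free energy are an ideal gas at 1 atm for each molecule, and 298.15 K; both reactions join two molecules into one; the entropy lost with the free motion of two molecules enters only the free energy, with a plus sign.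

In electronic energy, -83.6 kcal/mol is computed as the reaction energy of the methyl member, -90.7 kcal/mol as that of the methoxy member; the two differ by 7.1 kcal/mol, with the methoxy member the lower.

The methyl member has a reaction energy of -67.7 kcal/mol in free energy, the methoxy member one of -73.3 kcal/mol; the difference comes to 5.6 kcal/mol, and the lower value belongs to the methoxy member.

Subtracting the methyl member's reaction energy from the methoxy member's gives the energy of a formal exchange: the methoxy member's reaction forwards, the methyl member's backwards.

The shifts from electronic energy to free energy are +15.9 kcal/mol (the methyl member) and +17.4 kcal/mol (the methoxy member); the difference was -7.1 kcal/mol and becomes -5.6 kcal/mol: a change of 1.5 kcal/mol.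

For this class the count runs over 363 pairs, which draw on 281 reactions: one reaction energy shifts by 16.9 kcal/mol and a pair's difference by 0.3 kcal/mol (median sizes); in eight pairs out of ten the difference changes by 0.8 kcal/mol at most; for the 186 pairs that can be ranked in electronic energy, the ranking in free energy is the same in 170, reversed in none and too close to call in 16; this pair was itself counted.

On a further pair from this class, estimate the difference in free energy by the one in electronic energy; eight times out of ten the two lie within 0.8 kcal/mol; of the 186 ranked pairs the ranking survives in 170; single reaction energies are shifted at least twice as much, 16.9 kcal/mol against 0.3 kcal/mol in the median; what is measured is the change of the kind of energy, not the error of the harmonic treatment.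

The rule, applied to this pair, misses by 1.5 kcal/mol, outside the 0.8 kcal/mol allowed; the methoxy member stays the lower member, in electronic energy and in free energy.

How often such an estimate holds was counted on some computed cases of the class; for further cases it may hold less often.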